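`Fc1c(F)c(F)c([C:8]2([N+:1](=[O:4])[O-:3])CC[CH2:2]2)c(F)c1F>>[O:4]=[N:1][OH:3].Fc1c(F)c(F)c([C:8]2=[CH:2]CC2)c(F)c1F`

`COc1ccc([C:8]2([N+:1](=[O:4])[O-:3])CC[CH2:2]2)cc1>>COc1ccc([C:8]2=[CH:2]CC2)cc1.[N:1](=[O:4])[OH:3]`

Each of the two reactions drawn here, read from left to right, is a five-centre loss of nitrous acid from a nitroalkane.

The pentafluorophenyl member and the 4-methoxyphenyl member both start from a nitrocyclobutane: a saturated four-membered carbon ring in which one ring carbon carries a nitro group and an aryl group. In the labelled drawings that carbon is C8. The nitrogen on it is N1, with O3 as the formally negative oxygen and O4 as the doubly bonded oxygen. C2 is a ring methylene bonded to C8, and H2 is one of its two hydrogens. The atoms O3, N1, C8, C2 and H2 form an unbranched chain in each reactant.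

In both reactions the H2-O3 bond forms, and the H2-C2 and C8-N1 bonds break. C2-C8 rises to a double bond.

The one group that is changed is the aryl group. The pentafluorophenyl member has a benzene ring with fluorine on all five free positions. The 4-methoxyphenyl member has a benzene ring with a methoxy group in the para position and hydrogen on the other four positions. This group sits directly on C8, a reacting atom, and its own bond to C8 is drawn unchanged.

Each reaction gives two products. One is nitrous acid, in which N1 keeps O3 and O4 and O3 carries the former H2. The other is a cyclobutene bearing the member's aryl group on C8.

For either member a barrier is the height above the reactant at its lowest located minimum; the energies in both media rest on the geometries optimised in the gas phase; gaps of 1.0 kcal/mol or less are left uncalled; the barriers are given in electronic energy, all of them at B3LYP-D3(BJ)/def2-SVP.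

In the gas phase, the pentafluorophenyl member has a barrier of 42.0 kcal/mol and the 4-methoxyphenyl member one of 41.2 kcal/mol; the gap, 0.8 kcal/mol, is too close to call.

In a conductor-like polarizable continuum model of acetonitrile one finds a barrier of 41.6 kcal/mol for the pentafluorophenyl member and of 38.8 kcal/mol for the 4-methoxyphenyl member; the gap is 2.8 kcal/mol, and the lower barrier is the 4-methoxyphenyl member's.

The pentafluorophenyl member's barrier moves by -0.4 kcal/mol from the gas phase to the conductor-like model of acetonitrile, the 4-methoxyphenyl member's by -2.4 kcal/mol; the gap, the 4-methoxyphenyl member's barrier less the pentafluorophenyl member's, goes from -0.8 kcal/mol to -2.8 kcal/mol: a move of 2.0 kcal/mol.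

Taking the counted pairs of the class together, 88 pairs of 93 reactions, a barrier's move has a median size of 0.4 kcal/mol, a gap's move one of 0.5 kcal/mol, and eight of ten gaps move by no more than 1.0 kcal/mol; of the 46 pairs with a called gap in the gas phase the order is the same in the conductor-like model of acetonitrile for 40, the other way round for none and too close to call for 6; the class's count takes in this pair too.

With a further pair of the class in view, the estimate of the gap in the conductor-like model of acetonitrile is the gap in the gas phase, to within 1.0 kcal/mol in eight cases of ten; the barriers themselves move no further in this class: 0.4 kcal/mol in the median against 0.5 kcal/mol; these numbers leave aside how near the continuum model comes to the truth.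

This pair's gap moves by 2.0 kcal/mol, beyond the allowance of 1.0 kcal/mol; the order of the two is too close to call in the gas phase and called in the conductor-like model of acetonitrile, with the 4-methoxyphenyl member the lower.

How often such an estimate holds was counted on some computed cases of the class; for further cases it may hold less often.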